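Two molecules meet in `FC(F)(F)[C:9]#[N+:8][O-:6].O=[N+]([O-])c1ccc([N:1]=[C:5]=O)cc1>>O=[N+]([O-])c1ccc(-[n:1]2[c:9](C(F)(F)F)[n:8][o:6][c:5]2=O)cc1`. In the left-hand molecule, C9 carries a trifluoromethyl group and is triply bonded to N8. N8 bears a formal positive charge and is joined to O6, which bears a formal negative charge. In the other molecule, N1 sits on a benzene ring with a nitro group on the ring carbon opposite. N1 is doubly bonded to C5, and C5 has a second double bond, to an oxygen atom that carries no label.

As drawn, from left to right, this step is a 1,3-dipolar cycloaddition of a nitrile oxide to an isocyanate.

Two bonds form, C9-N1 and O6-C5. The product holds a ring of five atoms: N1, C9, N8, O6 and C5. N1-C5 drops to a single bond. C9-N8 is drawn triple in the left-hand molecule and double in the ring. The trifluoromethyl group stays on C9, the nitro-substituted benzene ring stays on N1, and C5 keeps its double bond to the unlabelled oxygen atom.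

For the energies along the way, unless the sentence names something else, read every energy as electronic energy at B3LYP-D3(BJ)/def2-SVP in the gas phase and every barrier as measured from the complex of the two partners. Bond orders are Wiberg bond orders in the IAO basis. Now look at C9-N1 and O6-C5. 4% of the way along the stretch of the path in which the bonds change, the electronic energy at B3LYP-D3(BJ)/def2-SVP in the gas phase lies 21.5 kcal/mol above the complex of the two partners; C9-N1 measures 2.36 Å (bond order 0.06), O6-C5 measures 2.43 Å (0.07).

How high is the barrier of this step? The calculation arrives at a 28.8 kcal/mol barrier above the complex of the two partners, in electronic energy at B3LYP-D3(BJ)/def2-SVP in the gas phase. Beside it stands a 29.3 kcal/mol barrier above the complex of the two partners, in electronic energy at ωB97M-V/def2-TZVP//B3LYP-D3(BJ)/def2-SVP in the gas phase.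

The path has a single stage. Where on that path does the transition state lie? 31% of the stretch of the path in which the bonds change lies before the transition state.

Judged by the bond orders, how far have the two forming bonds come at that saddle point? Early or late is judged here by the bond orders: on average the two forming bonds have come 24% of their way at the transition state (early under 40%, late over 60%), which makes it early; the place on the way, in per cent of the stretch, is a second measure.

How long are C9-N1 and O6-C5 at the transition state, and what are their bond orders there? 31% of the way along the stretch of the path in which the bonds change, the electronic energy at B3LYP-D3(BJ)/def2-SVP in the gas phase lies 28.8 kcal/mol above the complex of the two partners; C9-N1 measures 2.09 Å (bond order 0.30), O6-C5 measures 2.16 Å (0.22).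

From the point at 31% of that stretch the energy has 69.0 kcal/mol yet to fall to the minimum at the product end of the path. The step comes out at a -40.2 kcal/mol reaction energy between the minima at the two ends of the path, in electronic energy at B3LYP-D3(BJ)/def2-SVP in the gas phase. On the same geometries the more reliable ωB97M-V/def2-TZVP gives this step a reaction energy of -48.9 kcal/mol.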